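`O=[C:9]1[CH2:8][C:1](c2cccnc2)=[C:7](C(F)(F)F)[CH2:2][O:3]1`

The reactant is a six-membered lactone ring. C1 carries a pyridyl ring and C7 carries a trifluoromethyl group, and these two atoms share the ring double bond. Beside them stand two methylene groups: C8 is attached to C1 and C2 is attached to C7. C8 is bonded to the carbonyl carbon C9, C2 is bonded to the ring oxygen O3, and O3 is bonded to C9. The step as drawn is `O=[C:9]1[CH2:8][C:1](c2cccnc2)=[C:7](C(F)(F)F)[CH2:2][O:3]1>>O=[C:9]=[O:3].FC(F)(F)[C:7]([C:1](c1cccnc1)=[CH2:8])=[CH2:2]`. The step drawn here, read from left to right, is a retro-hetero-Diels-Alder loss of carbon dioxide from a 3,6-dihydro-2-pyranone to a diene. Two bonds break, C8-C9 and C2-O3. C1-C7 drops to a single bond, C8-C1 and C7-C2 each rise to a double bond, and O3-C9 rises to a double bond.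

From these structures the forecaster reasoned that the ring should come apart through a single pericyclic transition state with no intermediate. The forecaster argued that the weaker ester-type bond C2-O3 would stretch first and that C8-C9 would lag behind it in the same stage. The departing oxygen should already be stabilized in a carboxylate-like fragment. The forecaster mistakenly reasoned that the pyridyl ring on C1 would help delocalize the developing allylic character at C8; C1 is the middle carbon of that allyl unit, so such character spreads to C7 and not into the pyridyl ring. The transition state should sit near the middle of the path. Breaking two sigma bonds in concert in an uncatalyzed step should set the height of the barrier.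

The calculation follows the path from the lactone onward. For this path, energies are given in electronic energy at B3LYP-D3(BJ)/def2-SVP in the gas phase, unless something else is named, and a barrier is counted from the minimum at the reactant end of the path. For the bonds, the bond orders are of Wiberg's kind, in the IAO basis and the charges are IAO charges. Two distances and two bond orders tell the course of the step, those of C8-C9 and C2-O3. 4% into the stretch of the path in which the bonds change, the electronic energy at B3LYP-D3(BJ)/def2-SVP in the gas phase stands at 13.0 kcal/mol above the minimum at the reactant end of the path; C8-C9 is 1.53 Å long (bond order 0.93), C2-O3 is 1.61 Å long (0.84).

Where does the transition state lie? The transition state comes at 52% of the stretch of the path in which the bonds change. The blind forecast that the transition state would be central holds: judged by how far the bond changes have come, the transition state is central. How high does the path climb? Reaching the transition state costs a 37.6 kcal/mol barrier in electronic energy above the minimum at the reactant end of the path at B3LYP-D3(BJ)/def2-SVP in the gas phase. Beside this stands a 43.6 kcal/mol barrier in electronic energy above the minimum at the reactant end of the path at ωB97M-V/def2-TZVP//B3LYP-D3(BJ)/def2-SVP in the gas phase. The blind forecast of 35.0 kcal/mol for the barrier in electronic energy above the minimum at the reactant end of the path at B3LYP-D3(BJ)/def2-SVP in the gas phase was 2.6 kcal/mol too low.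

Which of the two bonds, C2-O3 or C8-C9, changes sooner? C2-O3 is half changed at 39% of the stretch of the path in which the bonds change, and C8-C9 is half changed at 61% of that stretch. At the transition state, C2-O3 is further along than C8-C9. The sequence of the bonds: the blind forecast that C2-O3 would change before C8-C9 along the path holds: along the path C8-C9 lags behind C2-O3. The forecast that the path would run in one stage holds: the path has a single stage.

The next point to read is again one of C8-C9 and C2-O3. 97% into the stretch of the path in which the bonds change, the electronic energy at B3LYP-D3(BJ)/def2-SVP in the gas phase stands at 17.9 kcal/mol above the minimum at the reactant end of the path; C8-C9 is 2.33 Å long (bond order 0.09), C2-O3 is 2.48 Å long (0.03). At 97% of that stretch the path is not yet at its end: the energy there lies 20.7 kcal/mol above the minimum at the product end of the path. The calculation gives a reaction energy in electronic energy between the minima at the two ends of the path at B3LYP-D3(BJ)/def2-SVP in the gas phase that comes to -2.8 kcal/mol.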